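Which bonds have to be made and broken in `C/[CH:8]=[C:7](\C)[CH2:5][C:1](C)(C)[NH2:9]>>C[C:1](C)=[NH:9].C[CH2:8][C:7](C)=[CH2:5]`, and how high is the barrier of this step?

The steps of one class all share one pattern of changing bonds between the same elements; in this step a carbon-hydrogen bond forms, a carbon-carbon bond breaks, a hydrogen-nitrogen bond breaks, a carbon-carbon single bond becomes a double bond, a carbon-nitrogen single bond becomes a double bond and a carbon-carbon double bond becomes a single bond; the members are steps that start from one molecule, taken from two public data sets and computed anew.

In the steps of one class the same bonds change and the same ones share an atom; the members have at most 10 non-hydrogen atoms.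

Let us take the bonds one at a time, using the atom labels. C8-H9 forms, N9-H9 breaks and C1-C5 breaks. Three further bonds change their order: C1-N9 rises to a double bond, C5-C7 rises to a double bond and C7-C8 drops to a single bond.

Now look at what sits on these atoms in the reactant, a primary amine with an alkene in the same carbon chain. C1 is a carbon with four carbon or nitrogen neighbours: two methyl groups, N9 and C5. N9 is the amino nitrogen and bears two hydrogens, one of them H9. C5 is a methylene group that links C1 to C7. C7 carries a methyl group and is double-bonded to C8, and C8 carries a methyl group and one hydrogen.

At the saddle point the reacting atoms N9, H9, C8, C7, C5 and C1 form a ring of six atoms.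

One molecule gives two. The imine has one hydrogen on N9, and the new alkene has C5 as its methylene end, with C8 now the methylene of an ethyl group on C7.

Both barriers are electronic energies in the gas phase, counted from the minimum at the reactant end of the path, on geometries from B3LYP-D3(BJ)/def2-SVP.

This step's barrier is 42.5 kcal/mol at B3LYP/def2-SVP and 41.4 kcal/mol at B3LYP-D3(BJ)/def2-SVP: it moves by -1.1 kcal/mol.

That move has a median of -0.8 kcal/mol in its class (62 steps computed alike) and runs from -1.5 kcal/mol to -0.2 kcal/mol in eight of ten: this step lies inside that span.

What to allow for on a next step of this class computed alike: 0.7 kcal/mol around the barrier at B3LYP/def2-SVP with the class's median added, as in eight of ten or more of these steps.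

Left as it stands, this step's 42.5 kcal/mol at B3LYP/def2-SVP lies 1.1 kcal/mol from its barrier at B3LYP-D3(BJ)/def2-SVP; with the median added the sum reads 41.7 kcal/mol and misses by 0.3 kcal/mol: within the allowance.

This step belongs to the 62 steps counted. On the same geometries the more reliable ωB97M-V/def2-TZVP gives this step a barrier of 50.1 kcal/mol.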